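In `C[C:2]([CH:6]=[CH2:3])=[CH2:8].C[C:1](c1ccccc1)=[S:4]>>C[C:2]1=[CH:6][CH2:3][S:4][C@@:1](C)(c2ccccc2)[CH2:8]1`, the bonds C8-C1 and C3-S4 have to be made, while the double bonds C8-C2, C6-C3 and C1-S4 each drop to a single bond. As drawn, from left to right, this step is a hetero-Diels-Alder reaction of a diene with a thiocarbonyl compound. The diene `[CH2:3]=[CH:6][C:2](=[CH2:8])C` is a chain of four carbons, C8, C2, C6 and C3, with a double bond at each end. A methyl group sits on the inner carbon C2, a hydrogen on the inner carbon C6, and C8 and C3 are methylene ends. The thiocarbonyl compound `C[C:1](=[S:4])c1ccccc1` has sulfur S4 doubly bonded to C1, which also bears a methyl group and a phenyl ring. As drawn, the methylene end next to the methyl-bearing carbon, C8, binds the carbon of the partner, and the methylene end C3 binds its sulfur. The product `C[C:2]1=[CH:6][CH2:3][S:4][C@@:1](C)(c2ccccc2)[CH2:8]1` is a six-membered ring of five carbons and one sulfur. Between the two former inner carbons, C2-C6 rises to a double bond. C3 and C8 are now ring methylene groups. C1 has four different neighbours, its methyl group, its phenyl ring, S4 and C8, and the product is drawn with one definite configuration at that carbon. Reaction energies are differences between the separate, relaxed molecules of the two sides; all energies are electronic energies in the gas phase; the two levels differ in how the energy is computed, not in the structures: the geometries are those of B3LYP-D3(BJ)/def2-SVP. At B3LYP-D3(BJ)/def2-SVP this step's reaction energy is -35.3 kcal/mol; at ωB97M-V/def2-TZVP it is -39.1 kcal/mol, a shift of -3.8 kcal/mol. Among the 160 steps counted for this class, the median shift is -3.8 kcal/mol and eight of ten fall between -5.9 kcal/mol and -1.6 kcal/mol; this step is among those counted and lies inside that span. For a further step in this class, its reaction energy at B3LYP-D3(BJ)/def2-SVP less 3.8 kcal/mol stands for the one at ωB97M-V/def2-TZVP, usually to within 2.2 kcal/mol (how far that span reaches from its median); the margin tells how well the one level can stand in for the other in this class, not how accurate either is; a margin of more than half the median (2.2 kcal/mol on 3.8 kcal/mol) leaves the sign of the shift settled in eight cases of ten and its size open between -5.9 kcal/mol and -1.6 kcal/mol: what carries over is which way, not how far. On this step -35.3 kcal/mol less 3.8 kcal/mol gives -39.1 kcal/mol, which is the value computed at ωB97M-V/def2-TZVP to the tenth; if the 3.8 kcal/mol is left out, the gap comes to 3.8 kcal/mol.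

How often such an estimate holds was counted on some computed cases of the class; for further cases it may hold less often.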